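The methyl member is drawn as `Cc1cc[c:4](-[c:2]2[n:9][o:5][c:6](=O)[o:3]2)o1>>Cc1cc[c:4]([N:9]=[C:2]=[O:3])o1.O=[C:6]=[O:5]`, the trifluoromethyl member as `O=[c:6]1[o:5][n:9][c:2](-[c:4]2ccc(C(F)(F)F)o2)[o:3]1>>O=[C:6]=[O:5].FC(F)(F)c1cc[c:4]([N:9]=[C:2]=[O:3])o1`. Each of the two reactions drawn here, read from left to right, is a loss of carbon dioxide from a dioxazolone to an isocyanate (the Lossen type).

The single change between the two structures is one substituent on the furan ring: a methyl group in the methyl member, a trifluoromethyl group in the trifluoromethyl member. Each reactant consists of two five-membered rings, a furan and a dioxazolone, joined by one carbon-carbon bond. The dioxazolone ring runs C2, N9, O5, C6, O3 and back to C2, and C6 carries an exocyclic carbonyl oxygen. C4 is the furan carbon bonded to C2. The same bonds change in both members. C4-N9 forms, while C4-C2, N9-O5 and C6-O3 break. C2-O3 rises to a double bond, and O5-C6 rises to a double bond as well. The varied group stands on neither a reacting atom nor a neighbour of one: its place is the other furan carbon bonded to the ring oxygen, and that oxygen lies between this carbon and C4. Each member gives two products: carbon dioxide, built from C6, O5 and the exocyclic oxygen, and a furan bearing on C4 the isocyanate chain N9, C2, O3, with the varied group still in its place.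

A barrier means, for both members, the height above the reactant at its lowest located minimum; one set of geometries, from the gas phase, serves both media; the kind of energy and the level stay the same throughout: electronic energy, at B3LYP-D3(BJ)/def2-SVP; two barriers that lie 1.0 kcal/mol or less apart count as too close to call. The methyl member comes to a barrier of 39.6 kcal/mol in the gas phase, the trifluoromethyl member to one of 40.8 kcal/mol: the methyl member has the lower one, by 1.2 kcal/mol. In a conductor-like polarizable continuum model of toluene the calculation gives 39.1 kcal/mol for the methyl member and 41.1 kcal/mol for the trifluoromethyl member; between the two lies a gap of 2.0 kcal/mol, the methyl member being the lower. Set against the gas phase, the conductor-like model of toluene moves the methyl member's barrier by -0.5 kcal/mol and the trifluoromethyl member's by +0.3 kcal/mol; the gap, the trifluoromethyl member's barrier less the methyl member's, goes from +1.2 kcal/mol to +2.0 kcal/mol: a move of 0.8 kcal/mol. Taking the counted pairs of the class together, 269 pairs of 190 reactions, 0.4 kcal/mol is the median size of a barrier's move and 0.2 kcal/mol that of a gap's; eight of ten gaps move by 0.5 kcal/mol or less; of the 63 pairs whose gap is called in the gas phase, the order is kept in the conductor-like model of toluene by 54, turned round by none and too close to call for 9; the count holds this pair too. If a further pair of this class is in question, the estimate of the gap in the conductor-like model of toluene is the gap in the gas phase, to within 0.5 kcal/mol in eight cases of ten; against a gap's 0.2 kcal/mol, a barrier's own median move is 0.4 kcal/mol: twice as much or more; none of these numbers says how accurate the continuum model is. For this pair the gap's move is 0.8 kcal/mol: beyond the 0.5 kcal/mol of eight in ten; the methyl member has the lower barrier in the gas phase and in the conductor-like model of toluene alike: the order holds.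

How often such an estimate holds was counted on some computed cases of the class; for further cases it may hold less often.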